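How does this reaction run, and which bonds move when?

Begin with what the drawing shows. In `Cc1cc(F)c[n:5]c1` the reacting atom is N5, a ring nitrogen. Both ring neighbours of N5 carry hydrogen, and the methyl group and the fluorine sit on the two ring carbons beyond them. In `CC(C)[C:4](=[O:9])[O:2][OH:8]` the peroxide chain runs from C4 through O2 to O8, and O8 carries H8. C4 also bears the carbonyl oxygen O9 and an isopropyl group. Drawn as one step, the reaction is `Cc1cc(F)c[n:5]c1.CC(C)[C:4](=[O:9])[O:2][OH:8]>>Cc1cc(F)c[n+:5]([O-:8])c1.CC(C)[C:4]([OH:9])=[O:2]`. The step drawn here, read from left to right, is an oxidation of a pyridine at nitrogen to its N-oxide by a peracid. N5-O8 and H8-O9 form; O8-H8 and O8-O2 break. In the same step O2-C4 rises to a double bond and C4-O9 drops to a single bond.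

From these structures the forecaster reasoned that the lone pair on N5 would attack O8 along the axis of the O8-O2 bond. It expected H8 to stay mostly on O8 at the transition state and to reach O9 only once the peroxide bond had broken. The forecaster concluded that N5-O8 would change before H8-O9. The forecaster thought the fluorine would weaken N5 as a nucleophile more than the methyl group would help it, and it expected a barrier somewhat above that of a plain pyridine. The forecaster reasoned that a moderately exothermic step with considerable stretching of O8-O2 would have a central transition state. The forecaster concluded that the path would run in two stages, with the proton transfer as a distinct later event.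

Now let us walk the path. Unless something else is named, an energy here is an electronic energy at B3LYP-D3(BJ)/def2-SVP in the gas phase and a barrier is counted from the complex of the two partners. The bond orders are of Wiberg's kind, in the IAO basis. Take N5-O8 and O8-O2 as your guides: 23% into the stretch of the path in which the bonds change, the electronic energy at B3LYP-D3(BJ)/def2-SVP in the gas phase stands at 23.3 kcal/mol above the complex of the two partners; N5-O8 is 2.00 Å long (bond order 0.26), H8-O9 is 1.66 Å long (0.13), O8-H8 is 1.00 Å long (0.72), O8-O2 is 1.69 Å long (0.68).

Where does the transition state lie? The transition state lies at 47% of the stretch of the path in which the bonds change. The blind forecast that the transition state would be central does not hold: the four forming and breaking bonds have made 31% of their change in bond order at the transition state, on average: by that measure (under 40% early, over 60% late) it is early; where it lies on the way, in per cent of the stretch, is another measure.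

How high is that saddle? The calculation gives a barrier of 32.5 kcal/mol in electronic energy above the complex of the two partners at ωB97M-V/def2-TZVP//B3LYP-D3(BJ)/def2-SVP in the gas phase. The path's own figure is a barrier of 26.6 kcal/mol in electronic energy above the complex of the two partners at B3LYP-D3(BJ)/def2-SVP in the gas phase. The blind forecast of 15.0 kcal/mol for the barrier in electronic energy above the complex of the two partners at B3LYP-D3(BJ)/def2-SVP in the gas phase was 11.6 kcal/mol too low.

Do the bonds change together or one after the other? Along the path O8-O2 changes before H8-O9, and along the path O8-H8 lags behind O8-O2. For the pair N5-O8 and H8-O9, the blind forecast that N5-O8 would change before H8-O9 along the path holds: along the path H8-O9 lags behind N5-O8. On the shape of the path, the forecast that the path would run in two stages does not hold: the path runs in one stage.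

Now look at H8, O8 and O9: 77% into the stretch of the path in which the bonds change, the electronic energy at B3LYP-D3(BJ)/def2-SVP in the gas phase stands at 18.5 kcal/mol above the complex of the two partners; N5-O8 is 1.53 Å long (bond order 0.88), H8-O9 is 1.45 Å long (0.30), O8-H8 is 1.11 Å long (0.56), O8-O2 is 2.16 Å long (0.13). The point at 77% of that stretch is not the path's end: its energy stands 46.9 kcal/mol above the minimum at the product end of the path. The whole path has a reaction energy that comes to -28.4 kcal/mol in electronic energy between the minima at the two ends of the path at B3LYP-D3(BJ)/def2-SVP in the gas phase.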